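The ring of atoms in which the bonds change belongs to this reaction: `N#Cc1cccc(C[S:5][O:2][CH2:3][C:7]#[CH:9])c1>>N#Cc1cccc(C[S@@:5]([CH:9]=[C:7]=[CH2:3])=[O:2])c1`. The step drawn here, read from left to right, is a [2,3]-sigmatropic rearrangement of a propargylic sulfenate to an allenyl sulfoxide.

Which atoms make up that ring? At the saddle point the reacting atoms S5, O2, C3, C7 and C9 form a ring of five atoms.

What does the reactant hold along this chain of atoms? S5 is a divalent sulfur with two neighbours, O2 and a benzylic methylene carbon. O2 links S5 to C3, which is a methylene carbon, and C3 is bonded to C7. C7 and C9 share a triple bond, and C9 is the terminal alkyne carbon, with one hydrogen.

What sits beyond the reacting atoms? The benzylic methylene is attached to a benzene ring, and a cyano group stands meta to it on that ring. The cyano group, the benzene ring and the bond from S5 to the benzylic methylene are drawn alike on both sides of the reaction.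

Which bonds form or break? One bond forms and one breaks. C9-S5 forms, joining the two ends of the chain. C3-O2 breaks.

Which bonds change their order? O2-S5 rises to a double bond, and C7-C3 rises to a double bond. C9-C7 is a triple bond in the reactant and a double bond in the product.

What is new in the product? C9, C7 and C3 now form an allene, attached to sulfur through C9. S5 now bears three different carbon and oxygen neighbours, and it is drawn as a stereocentre with one configuration.

B3LYP-D3(BJ)/def2-SVP, gas phase, for energies, geometries and harmonic frequencies alike; in this class one molecule passes through the saddle point, and both barriers count from the reactant at its lowest located minimum.

Added here is the change in zero-point energy, the energy that a molecule's vibrations keep even at absolute zero.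

22.1 kcal/mol in electronic energy, 20.6 kcal/mol with zero-point energy: a correction of -1.5 kcal/mol.

66 reactions of the class are counted: their median correction is -1.5 kcal/mol, and four of five run from -1.8 kcal/mol to -1.3 kcal/mol.

What to try on a further reaction of the class: take off 1.5 kcal/mol, allow a margin of 0.3 kcal/mol; at least four cases in five stayed inside that.

For this reaction the median correction gives 20.6 kcal/mol, the computed barrier 20.6 kcal/mol: a gap of 0.0 kcal/mol, inside the margin.

How often such an estimate holds was counted on some computed cases of the class; for further cases it may hold less often.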